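How does the barrier of `COC(=O)c1ccc([C:4]#[CH:7])cc1.C[S:1][OH:2]>>COC(=O)c1ccc(/[CH:4]=[CH:7]/[S@:1](C)=[O:2])cc1` depend on the calculation behind it, and what happens in this step in the first place?

Two bonds have to be made, C4-H2 and C7-S1, and one has to be broken, O2-H2. As drawn, from left to right, this step is a syn addition of a sulfenic acid to an alkyne over five centres, giving the vinyl sulfoxide. The alkyne partner is a benzene ring with two groups para to each other: a methyl ester on one side and an ethynyl group on the other. In that ethynyl group, C4 is the carbon attached to the ring and C7 is the terminal carbon, which carries one hydrogen. C4 has no hydrogen of its own, and C4 and C7 share a triple bond. In the sulfenic acid, S1 carries a methyl group and O2, and O2 carries H2. The five centres are C4, C7, S1, O2 and H2. In the product, C4-C7 is drawn as a double bond. C4 bears the ring and the former H2, C7 bears its own hydrogen and S1, and the ring and the sulfur are drawn trans across that double bond. S1 now bears the methyl group, C7 and a double bond to O2, and it is drawn as a stereocentre of one configuration.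

Gas phase, electronic energies, barriers from the separated molecules; the geometries come from B3LYP-D3(BJ)/def2-SVP. From B3LYP-D3(BJ)/def2-SVP to B3LYP-D3(BJ)/def2-TZVP this step's barrier goes from 9.3 kcal/mol to 11.0 kcal/mol: by +1.7 kcal/mol. In its class 338 steps are computed alike, median move +1.7 kcal/mol; between +1.2 kcal/mol and +2.8 kcal/mol fall eight of ten moves: this step lies inside that span. A next step of this class computed alike: its barrier at B3LYP-D3(BJ)/def2-SVP plus the class's median, give or take 1.1 kcal/mol, is what to expect at B3LYP-D3(BJ)/def2-TZVP: it held in eight of ten or more of these steps. By themselves this step's two barriers differ by 1.7 kcal/mol; the class's median added gives a sum of 11.0 kcal/mol, 0.0 kcal/mol away: within the allowance. The 338 steps counted include this step.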